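The frontier orbitals are the place to begin, once the two molecules have names: partner A is `[CH2-:8][N+:7]#[C:9]C`, which bears N7, C8 and C9, and partner B is `C[C:4](C)=[CH:6]C(F)F`, which bears C4 and C6. For partner A the calculation places the HOMO of partner A at -5.3 eV at B3LYP-D3(BJ)/def2-SVP and the LUMO of partner A at -0.1 eV at B3LYP-D3(BJ)/def2-SVP. Partner B has the HOMO of partner B at -7.3 eV at B3LYP-D3(BJ)/def2-SVP and the LUMO of partner B at -0.3 eV at B3LYP-D3(BJ)/def2-SVP. Which occupied orbital lies nearer to an empty orbital of the other molecule? The gap from the HOMO of partner A to the LUMO of partner B at B3LYP-D3(BJ)/def2-SVP, 5.1 eV, is smaller than the gap from the HOMO of partner B to the LUMO of partner A at B3LYP-D3(BJ)/def2-SVP, 7.1 eV.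

The step as drawn is `C[C:9]#[N+:7][CH2-:8].C[C:4](C)=[CH:6]C(F)F>>C[C:9]1=[N:7][CH2:8][C:4](C)(C)[C@H:6]1C(F)F`. The step drawn here, read from left to right, is a 1,3-dipolar cycloaddition of a nitrile ylide to an alkene.

The drawing can be read atom by atom. In partner A, N7 stands between C8, a methylene end, and C9, which carries a methyl group. In partner B, C4 carries two methyl groups, while C6 carries one hydrogen and the difluoromethyl group. Two bonds form: C9-C6 and C8-C4. The bond C6-C4 drops to a single bond, and the bond C9-N7 drops from a triple to a double bond. The product is a five-membered ring that holds one nitrogen.

The two ends of each new bond differ in their substituents, and this leaves several questions open for the transition state. For these questions, charges are IAO charges and bond orders are Wiberg bond orders in the IAO basis, at B3LYP-D3(BJ)/def2-SVP. Which of the two new bonds has come further, and how much charge has passed between the partners?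

The two forming bonds stand at 2.43 Å for C9-C6 and 2.54 Å for C8-C4 at the transition state. The finished bonds come to C9-C6 at 1.53 Å at the product end of the path and C8-C4 at 1.56 Å. In bond order the same pair shows a bond order of 0.21 for C9-C6 at the transition state and a bond order of 0.22 for C8-C4. C9-C6 has covered 21% of the way to its product bond order, and C8-C4 has covered 23% of the way to its product bond order. C8-C4 and C9-C6 are about equally far along at the transition state, with a synchronicity of 0.96 at the transition state. Two bonds present in the reactants carry a bond order of 1.62 for C6-C4 at the transition state and a bond order of 1.43 for C8-N7. As for the charge, partner A has given up 0.15 e of charge at the transition state, and partner B has taken up 0.15 e of charge at the transition state. The transition state is early, and the path runs in one stage.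

What remains is the energy of the step. Unless something else is named, an energy here is an electronic energy at ωB97X-D/def2-TZVP on geometries from B3LYP-D3(BJ)/def2-SVP in the gas phase and a barrier is counted from the separated molecules. How high is the climb? The calculation gives a barrier of 8.3 kcal/mol above the separated molecules, in electronic energy at ωB97X-D/def2-TZVP//B3LYP-D3(BJ)/def2-SVP in the gas phase. Where does the step end? The two sides are separated by a reaction energy of -74.4 kcal/mol between the separate, relaxed molecules of the two sides, in electronic energy at ωB97X-D/def2-TZVP//B3LYP-D3(BJ)/def2-SVP in the gas phase.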